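On the left of `O=Cc1ccc[c:5]([N+:9]#[C-:2])c1>>O=Cc1ccc[c:5]([C:2]#[N:9])c1`, the ring carbon C5 carries the isocyanide group through its nitrogen, N9, and the outer end of that group is the carbon C2. As drawn, from left to right, this step is a rearrangement of an isocyanide to a nitrile.

The reactant `[C-:2]#[N+:9][c:5]1cccc(C=O)c1` is a benzene ring with two groups on it. That ring has six carbons, and four of them bear one hydrogen each. One of the two carbons with a group bears the aldehyde group, and a single ring carbon with its hydrogen lies between that carbon and C5. The two ring neighbours of C5 each bear a hydrogen and nothing else, and the aldehyde group stands on neither of them.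

As drawn, N9 has a formal positive charge and C2 a formal negative charge. N9 is bonded to C5 by a single bond and to C2 by a triple bond. C2 has no other partner: it bears no hydrogen and no group.

Two bonds change between these atoms: C5-N9 breaks and C5-C2 forms. The carbon-nitrogen triple bond is drawn on both sides of the arrow, and the aldehyde group and the four ring hydrogens are drawn the same on both sides as well.

In the product `[N:9]#[C:2][c:5]1cccc(C=O)c1`, the new bond ties C5 to C2. C2 now bears the ring and the triple bond, N9 is the bare end atom of the group, and neither atom carries a formal charge.

Electronic energies in the gas phase, barriers from the reactant at its lowest located minimum; both levels on geometries from B3LYP-D3(BJ)/def2-SVP. This step's barrier reads 42.0 kcal/mol at B3LYP/def2-SVP and 42.2 kcal/mol at B3LYP-D3(BJ)/def2-SVP, a move by +0.2 kcal/mol. The 192 steps of its class computed alike show +0.2 kcal/mol in the median for that change, eight of ten between -0.1 kcal/mol and +0.4 kcal/mol: this step lies inside that span. The class's median move, +0.2 kcal/mol, is small: what counts on a next step of this class computed alike is the allowance: the barrier at B3LYP/def2-SVP with the median added came within 0.3 kcal/mol of the barrier at B3LYP-D3(BJ)/def2-SVP in eight of ten or more of these steps. For this step the sum is 42.2 kcal/mol and the barrier at B3LYP-D3(BJ)/def2-SVP 42.2 kcal/mol: 0.0 kcal/mol apart, within the allowance.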